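`C[N:8]=[N+:7]=[N-:1].C[C:4](C)=[CH:6]C=O`

Five atoms make up the ring in which the bonds change at the saddle point: N8, N7 and N1 of the azide `CN=[N+]=[N-]`, and C4 and C6 of the enal `CC(C)=CC=O`. With labels, the step is `C[N:8]=[N+:7]=[N-:1].C[C:4](C)=[CH:6]C=O>>C[N:8]1[N:7]=[N:1][C:4](C)(C)[C@H:6]1C=O`.

What must happen to the bonds? N8 carries the methyl group of the azide, and N1 is its free end. C6 bears the aldehyde group, and C4 bears two methyl groups. Two bonds form: N8-C6 forms, and N1-C4 forms. Within the enal, C6-C4 drops to a single bond, and within the azide, so does N8-N7. The product `C[N:8]1[N:7]=[N:1][C:4](C)(C)[C@H:6]1C=O` is drawn with all five atoms in one ring, the aldehyde group still on C6. At the saddle point, the aldehyde's carbonyl group is s-trans to the reacting C6-C4 double bond.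

Where do the geometries come from? The saddle point and the minima on both sides of it were optimised at B3LYP-D3(BJ)/def2-SVP in the gas phase. Every other level named below is a single point on those geometries.

How high is the barrier, and how does the number differ from one level to another? A convention comes before any number: unless something else is named, an energy here is an electronic energy at B3LYP-D3(BJ)/def2-SVP in the gas phase, and a barrier is counted from the separated molecules.

What does each level give for the barrier? Taking the levels by name, on the geometries optimised at B3LYP-D3(BJ)/def2-SVP, the saddle point's and those of the minima on both sides, the barrier in electronic energy above the separated molecules in the gas phase comes to 15.1 kcal/mol at B3LYP-D3(BJ)/def2-SVP, 14.2 kcal/mol at B3LYP-D3(BJ)/6-31G(d), 18.5 kcal/mol at B3LYP-D3(BJ)/def2-TZVP, 14.6 kcal/mol at PBE0-D3(BJ)/def2-SVP and 20.1 kcal/mol at ωB97M-V/def2-TZVP.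

What does the step release? At the geometry's own level the step has a -23.8 kcal/mol reaction energy in electronic energy between the separate, relaxed molecules of the two sides at B3LYP-D3(BJ)/def2-SVP in the gas phase. Keeping the name of the method and taking the other basis sets in turn, there is a -25.1 kcal/mol reaction energy in electronic energy between the separate, relaxed molecules of the two sides at B3LYP-D3(BJ)/6-31G(d)//B3LYP-D3(BJ)/def2-SVP in the gas phase, then a -18.4 kcal/mol reaction energy in electronic energy between the separate, relaxed molecules of the two sides at B3LYP-D3(BJ)/def2-TZVP//B3LYP-D3(BJ)/def2-SVP in the gas phase. The remaining two levels yield a -31.4 kcal/mol reaction energy in electronic energy between the separate, relaxed molecules of the two sides at PBE0-D3(BJ)/def2-SVP//B3LYP-D3(BJ)/def2-SVP in the gas phase and a -29.9 kcal/mol reaction energy in electronic energy between the separate, relaxed molecules of the two sides at ωB97M-V/def2-TZVP//B3LYP-D3(BJ)/def2-SVP in the gas phase.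

How does each barrier stand against that of the geometry's own level? In the same order of levels, going from B3LYP-D3(BJ)/def2-SVP to B3LYP-D3(BJ)/6-31G(d)//B3LYP-D3(BJ)/def2-SVP, in electronic energy in the gas phase, moves the barrier, counted from the separated molecules, by 1.0 kcal/mol, which counts as about the same. For the next basis set, going from B3LYP-D3(BJ)/def2-SVP to B3LYP-D3(BJ)/def2-TZVP//B3LYP-D3(BJ)/def2-SVP, in electronic energy in the gas phase, raises the barrier, counted from the separated molecules, by 3.4 kcal/mol.

And the two levels that remain? Going from B3LYP-D3(BJ)/def2-SVP to PBE0-D3(BJ)/def2-SVP//B3LYP-D3(BJ)/def2-SVP, in electronic energy in the gas phase, moves the barrier, counted from the separated molecules, by 0.5 kcal/mol, which counts as about the same. Finally, going from B3LYP-D3(BJ)/def2-SVP to ωB97M-V/def2-TZVP//B3LYP-D3(BJ)/def2-SVP, in electronic energy in the gas phase, raises the barrier, counted from the separated molecules, by 4.9 kcal/mol.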